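`C[N:3]=[N+:1]=[N-:2].COC(=O)OC[C:7]#[CH:4]>>COC(=O)OC[c:7]1[n:3](C)[n:1][n:2][cH:4]1`

`COC[N:3]=[N+:1]=[N-:2].COC(=O)OC[C:7]#[CH:4]>>COC[n:3]1[n:1][n:2][cH:4][c:7]1COC(=O)OC`

Read from left to right, both reactions drawn here are of one class: each is a 1,3-dipolar cycloaddition of an azide to an alkyne.

Common to the methyl member and the methoxymethyl member is the alkyne, a propargyl methyl carbonate: the terminal carbon C4 bears hydrogen, and the internal carbon C7 bears a methylene group whose oxygen leads on to the carbonate and its methoxy end. Common as well is the azide chain N3, N1, N2, in which the central N1 carries the formal positive charge and the terminal N2 the formal negative charge. Two bonds form in each reaction, N3-C7 and N2-C4, and none is drawn as breaking. The alkyne unit C7-C4 is a triple bond in the reactant and a ring bond in the product. The one group that is changed sits on N3, an atom that takes part in a new bond: a methyl group in the methyl member, and in the methoxymethyl member a methoxymethyl group, whose methylene carbon is bonded to N3 and to the methoxy oxygen. Each product is a triazole, a ring of five atoms in the sequence N3, N1, N2, C4, C7. In it, N3 with the varied group is bonded to C7, which holds the methylene of the carbonate, and C4 bears hydrogen.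

The kind of energy and the medium stay the same throughout: electronic energy, in the gas phase; both members' barriers are counted from the separated molecules; a gap is called only where it is larger than 1.0 kcal/mol; each structure is the one optimised at B3LYP-D3(BJ)/def2-SVP, whatever the level of its energy. At B3LYP-D3(BJ)/def2-SVP the calculation gives 12.5 kcal/mol for the methyl member and 10.5 kcal/mol for the methoxymethyl member; the methoxymethyl member's is the lower by 2.0 kcal/mol. The barriers at ωB97M-V/def2-TZVP are 18.1 kcal/mol for the methyl member and 16.5 kcal/mol for the methoxymethyl member: the two lie 1.6 kcal/mol apart, and the methoxymethyl member has the lower barrier. Between B3LYP-D3(BJ)/def2-SVP and ωB97M-V/def2-TZVP the two barriers move by +5.6 kcal/mol (the methyl member) and +6.0 kcal/mol (the methoxymethyl member): the gap (the methoxymethyl member's barrier less the methyl member's) goes from -2.0 kcal/mol to -1.6 kcal/mol and so moves by 0.4 kcal/mol. Across 420 counted pairs of 327 reactions in this class, the sizes of the moves have these medians: 6.0 kcal/mol for a barrier, 0.4 kcal/mol for a gap; for eight of ten gaps the move is 0.7 kcal/mol or less; the order that is called at B3LYP-D3(BJ)/def2-SVP, in 226 pairs, stands at ωB97M-V/def2-TZVP in 192, is turned round in 1 and is too close to call in 33; this pair is one of those counted. If a further pair of this class is in question, the gap at ωB97M-V/def2-TZVP is estimated as the gap at B3LYP-D3(BJ)/def2-SVP, plus or minus 0.7 kcal/mol in eight cases of ten; against a gap's 0.4 kcal/mol, a barrier's own median move is 6.0 kcal/mol: twice as much or more; how true either level is lies outside these numbers. For this pair the gap's move is 0.4 kcal/mol: within the 0.7 kcal/mol that covers eight cases of ten; and the order stands: the lower barrier is the methoxymethyl member's at B3LYP-D3(BJ)/def2-SVP and at ωB97M-V/def2-TZVP.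

How often such an estimate holds was counted on some computed cases of the class; for further cases it may hold less often.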